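In `C[CH2:1]/[CH:9]=[N:2]\[NH:8]O>>C[CH3:1].O[N:8]=[N+:2]=[CH-:9]`, the bond to be made is C1-H8, and the bonds to be broken are C1-C9 and N8-H8. H8 starts on N8, the nitrogen that also carries the hydroxyl group, and ends on C1, the methylene carbon of the ethyl group. That ethyl group is bonded to C9 in the reactant and leaves as ethane, `CC`. N8-N2 rises to a double bond. The remaining product, `[CH-:9]=[N+:2]=[N:8]O`, is a chain of C9, N2, N8 and the hydroxyl oxygen, with a formal negative charge on C9 and a formal positive charge on N2.

The saddle point of this step and the minima on both sides were optimised at B3LYP-D3(BJ)/def2-SVP in the gas phase. Two further levels, M06-2X/def2-TZVP and ωB97M-V/def2-TZVP, enter as single points on those structures. Three questions are open. How high does the saddle point stand above the reactant end of the path? How far apart are the two ends? And how far do these numbers differ from one level to another?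

Unless something else is named, an energy here is an electronic energy at B3LYP-D3(BJ)/def2-SVP in the gas phase, and a barrier is counted from the minimum at the reactant end of the path. For the level of the optimisation, the calculation puts the step at a barrier in electronic energy above the minimum at the reactant end of the path at B3LYP-D3(BJ)/def2-SVP in the gas phase that comes to 80.1 kcal/mol. The step also carries a reaction energy of 40.1 kcal/mol in electronic energy between the minima at the two ends of the path at B3LYP-D3(BJ)/def2-SVP in the gas phase.

What do the single points at M06-2X/def2-TZVP give for the same saddle point and the same minima? The saddle point comes out with a barrier in electronic energy above the minimum at the reactant end of the path at M06-2X/def2-TZVP//B3LYP-D3(BJ)/def2-SVP in the gas phase that comes to 88.3 kcal/mol. For the two ends, the step has a reaction energy of 45.2 kcal/mol in electronic energy between the minima at the two ends of the path at M06-2X/def2-TZVP//B3LYP-D3(BJ)/def2-SVP in the gas phase. Set against B3LYP-D3(BJ)/def2-SVP, M06-2X/def2-TZVP//B3LYP-D3(BJ)/def2-SVP raises the barrier, counted from the minimum at the reactant end of the path, by 8.2 kcal/mol, both in electronic energy in the gas phase.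

The remaining level has that basis set with another functional. What does ωB97M-V/def2-TZVP give on these structures? Here the saddle point comes out with a barrier in electronic energy above the minimum at the reactant end of the path at ωB97M-V/def2-TZVP//B3LYP-D3(BJ)/def2-SVP in the gas phase that comes to 86.9 kcal/mol. For the two ends, the step has a reaction energy of 45.7 kcal/mol in electronic energy between the minima at the two ends of the path at ωB97M-V/def2-TZVP//B3LYP-D3(BJ)/def2-SVP in the gas phase. Set against B3LYP-D3(BJ)/def2-SVP, ωB97M-V/def2-TZVP//B3LYP-D3(BJ)/def2-SVP raises the barrier, counted from the minimum at the reactant end of the path, by 6.8 kcal/mol, both in electronic energy in the gas phase.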